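Let us look at what sits where in the drawing: `CC(=O)O[C:3]([CH:5]=[CH2:6])=[CH2:7].CO/[CH:1]=[CH:2]/C#N>>CO[C@H:1]1[CH2:7][C:3](OC(C)=O)=[CH:5][CH2:6][C@@H:2]1C#N`. C3 carries the oxygen of the ester group and is doubly bonded to the methylene end C7. C5 joins C3 to the other methylene end, C6. On the second molecule, C1 bears the methoxy group and C2 bears the cyano group. C6-C2 and C7-C1 form, C2-C1, C3-C7 and C6-C5 each drop to a single bond, and C5-C3 rises to a double bond. The drawn product holds a six-membered ring, with the ester group still on C3.

The step drawn here, read from left to right, is a Diels-Alder reaction.

Before we take up any number, we can hear what a forecaster made of these structures. The forecaster reasoned that the ester oxygen on C3 would make the diene electron-rich. The forecaster judged the alkene a moderately weak dienophile because its methoxy group stands trans to the cyano group. It expected the ester group on the diene to assist. The forecaster reasoned that two carbon-carbon pi bonds would give way to two sigma bonds and a ring. It expected that energy release to be tempered by the lost conjugation between the methoxy group and the nitrile.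

So how high is the pass? We fix our convention here: unless something else is named, barriers are counted from the separated molecules and given in electronic energy, in the gas phase, at ωB97M-V/def2-TZVP//B3LYP-D3(BJ)/def2-SVP. The calculation arrives at a barrier that comes to 22.1 kcal/mol above the separated molecules, in electronic energy at ωB97M-V/def2-TZVP//B3LYP-D3(BJ)/def2-SVP in the gas phase. The blind forecast of 22.0 kcal/mol for the barrier in electronic energy above the separated molecules at ωB97M-V/def2-TZVP//B3LYP-D3(BJ)/def2-SVP in the gas phase lies 0.1 kcal/mol under the calculated value and counts as a hit.

Now we walk along the kinds of energy, one at a time. With the vibrational ground state included, we write a barrier that comes to 23.3 kcal/mol above the separated molecules, in electronic energy with zero-point energy at ωB97M-V/def2-TZVP//B3LYP-D3(BJ)/def2-SVP in the gas phase. The next line on the board is a barrier that comes to 22.6 kcal/mol above the separated molecules, in enthalpy at ωB97M-V/def2-TZVP//B3LYP-D3(BJ)/def2-SVP in the gas phase. Moving on to free energy, we reach a barrier that comes to 37.1 kcal/mol above the separated molecules, in free energy (harmonic, 1 atm) at ωB97M-V/def2-TZVP//B3LYP-D3(BJ)/def2-SVP in the gas phase. Treating the low modes differently, we have a barrier that comes to 37.6 kcal/mol above the separated molecules, in free energy (low modes after Grimme, 1 atm) at ωB97M-V/def2-TZVP//B3LYP-D3(BJ)/def2-SVP in the gas phase.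

The pressure in those two entries brings up the reference point. For dissolved molecules, the standard state of a free energy is a fixed reference concentration of each species, the molar one, where a gas is referred to a fixed pressure. On that footing we find a barrier that comes to 35.2 kcal/mol above the separated molecules, in free energy (harmonic, 1 M) at ωB97M-V/def2-TZVP//B3LYP-D3(BJ)/def2-SVP in the gas phase. With the low modes treated the other way, the entry is a barrier that comes to 35.7 kcal/mol above the separated molecules, in free energy (low modes after Grimme, 1 M) at ωB97M-V/def2-TZVP//B3LYP-D3(BJ)/def2-SVP in the gas phase.

Now we hold the structures still and swap the method. Keeping the structures of the saddle point and of the minima on both sides as B3LYP-D3(BJ)/def2-SVP gave them, the barrier in electronic energy above the separated molecules in the gas phase is 16.0 kcal/mol at B3LYP-D3(BJ)/def2-SVP, 16.6 kcal/mol at PBE0-D3(BJ)/def2-TZVP, 20.2 kcal/mol at ωB97X-D/def2-SVP and 22.1 kcal/mol at ωB97M-V/def2-TZVP. We look at two of these on their own. With B3LYP-D3(BJ)/def2-SVP as the reference, PBE0-D3(BJ)/def2-TZVP//B3LYP-D3(BJ)/def2-SVP moves the barrier, counted from the separated molecules, by no more than 0.6 kcal/mol, in electronic energy in the gas phase: the two values count as about the same. With B3LYP-D3(BJ)/def2-SVP as the reference, ωB97X-D/def2-SVP//B3LYP-D3(BJ)/def2-SVP gives a barrier, counted from the separated molecules, that is 4.2 kcal/mol higher, in electronic energy in the gas phase.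

Last, we wrap the molecules in a continuum. The barrier, counted from the separated molecules, rises by 2.0 kcal/mol on the way from the gas phase into a conductor-like polarizable continuum model of acetonitrile, at B3LYP-D3(BJ)/def2-SVP, in electronic energy. With another model, the barrier, counted from the separated molecules, rises by 1.3 kcal/mol on the way from the gas phase into the SMD (solvation model based on density) continuum model of acetonitrile, at B3LYP-D3(BJ)/def2-SVP, in electronic energy. With another medium, the barrier, counted from the separated molecules, moves by 0.9 kcal/mol on the way from the gas phase into the SMD (solvation model based on density) continuum model of toluene, at B3LYP-D3(BJ)/def2-SVP, in electronic energy: the two values count as about the same.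

Where does the step lead? We start with a reaction energy that comes to -27.2 kcal/mol between the minima at the two ends of the path, in electronic energy at B3LYP-D3(BJ)/def2-SVP in the gas phase. The calculation then has a reaction energy that comes to -32.3 kcal/mol between the minima at the two ends of the path, in electronic energy at ωB97M-V/def2-TZVP//B3LYP-D3(BJ)/def2-SVP in the gas phase. We also note a reaction energy that comes to -43.2 kcal/mol between the separate, relaxed molecules of the two sides, in electronic energy at ωB97M-V/def2-TZVP//B3LYP-D3(BJ)/def2-SVP in the gas phase. The blind forecast of -37.0 kcal/mol for the reaction energy in electronic energy between the separate, relaxed molecules of the two sides at ωB97M-V/def2-TZVP//B3LYP-D3(BJ)/def2-SVP in the gas phase lies 6.2 kcal/mol over the calculated value.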